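Question: which bonds change in the step `CC(=O)c1ccc([SiH2:4][C:1](C)=[O:8])cc1>>CC(=O)c1ccc([SiH2:4][O:8][C:1]C)cc1`, and how far apart do its two sides lie?

The reacting atoms are C1, O8 and Si4. In the reactant, `CC(=O)c1ccc([SiH2:4][C:1](C)=[O:8])cc1`, C1 is a carbonyl carbon: it carries a methyl group, is doubly bonded to O8 and is singly bonded to Si4, and these atoms form an acetyl group on silicon. Si4 holds C1, two hydrogens and a benzene ring. The ring carries a second acetyl group, para to Si4, and none of its atoms is labelled. As drawn, from left to right, this step is a 1,2-shift of silicon from carbon to oxygen in an acylsilane.

The product is `CC(=O)c1ccc([SiH2:4][O:8][C:1]C)cc1`. The new bond is Si4-O8. The bond that is gone is Si4-C1. C1-O8 drops to a single bond. O8 has C1 as its one neighbour in the reactant and stands in the product as a bridge between C1 and Si4. C1 has three neighbours in the reactant and two in the product, O8 and the methyl carbon; it bears no hydrogen, and as drawn it is a carbene carbon. Each side is one neutral molecule with no formal charge on any atom, and the two structures are isomers.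

Throughout this class one molecule becomes another; a single level serves throughout, B3LYP-D3(BJ)/def2-SVP in the gas phase, for geometries and harmonic frequencies too; both reaction energies are differences between the reactant and the product, each at its lowest located minimum, product side less reactant side; each species counts as an ideal gas at 1 atm, 298.15 K. This step has an electronic reaction energy of 33.1 kcal/mol; in free energy it stands at 32.3 kcal/mol: a correction of -0.8 kcal/mol. The number of molecules stays the same, so translation and nearly all rotation carry over: the entropy term alone comes to -0.3 kcal/mol; beside the entropy term stands -0.5 kcal/mol of zero-point energy and thermal enthalpy. For the 14,077 computed steps of whatever class in which one molecule becomes another, the largest with 26 non-hydrogen atoms, the corrections have their median at 0.0 kcal/mol; -1.7 kcal/mol to +2.8 kcal/mol holds four in five; where no class is known, nothing is added to the electronic reaction energy; keep a margin of 2.8 kcal/mol. Within the class, over 105 counted steps, the correction has its median at -0.8 kcal/mol; -1.5 kcal/mol to -0.1 kcal/mol holds four of five; this step lies inside that range. The reaction energy in free energy of a further step of this class is estimated by its electronic reaction energy less 0.8 kcal/mol, the margin being 0.7 kcal/mol (how far that range reaches from its median); it is the correction's spread that the margin measures: how accurate the reaction energy is at this level is another matter. This step by the coarser rule: 33.1 kcal/mol unchanged, against 32.3 kcal/mol from the calculation, a gap of 0.8 kcal/mol, inside that rule's margin of 2.8 kcal/mol. With the class's median, 33.1 kcal/mol less 0.8 kcal/mol, the estimate for this step, 32.3 kcal/mol, meets the computed value to the tenth; of the two the class's rule lands nearer.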